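`C[CH:6]=[C:4]=O.N#Cc1cccc([CH:2]=[O:1])c1`

Reading the groups off the drawing: a methyl group and a hydrogen sit on C6, and a hydrogen and a cyano-substituted benzene ring sit on C2, in `C[CH:6]=[C:4]=O.N#Cc1cccc([CH:2]=[O:1])c1>>C[C@H:6]1[C:4](=O)[O:1][C@H:2]1c1cccc(C#N)c1`.

As drawn, from left to right, this step is a [2+2] cycloaddition of a ketene with a carbonyl compound to a beta-lactone.

On the left stand two molecules. One is methylketene, with C6 double-bonded to C4 and C4 double-bonded to its oxygen. The other is an aromatic aldehyde, with C2 as the aldehyde carbon, double-bonded to O1, and the cyano group meta to C2 on the benzene ring. On the right stands a single molecule, built around a ring of four atoms, three of them carbon and one oxygen. Two bonds are new on that side: C6-C2 forms, joining the two molecules carbon to carbon, and C4-O1 forms, joining them carbon to oxygen. No bond is gone outright. C6-C4 drops to a single bond, and C2-O1 drops to a single bond. C4 is the lactone's carbonyl carbon, its own oxygen standing outside the ring. C6 and C2 are both drawn as stereocentres, each with a defined configuration.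

Each reaction energy is taken between the separate, relaxed molecules of the two sides; one set of geometries, optimised at B3LYP-D3(BJ)/def2-SVP, serves both levels; all energies are electronic energies in the gas phase. The reaction energy of this step is -30.5 kcal/mol at M06-2X/def2-TZVP, -32.3 kcal/mol at ωB97M-V/def2-TZVP; the shift is -1.8 kcal/mol. Over 383 counted steps of this class, the shift has its median at -1.7 kcal/mol; -2.2 kcal/mol to -1.2 kcal/mol holds eight of ten; this step, one of those counted, lies inside that span. Given a further step of the class, take 1.7 kcal/mol off its reaction energy at M06-2X/def2-TZVP to estimate the one at ωB97M-V/def2-TZVP, with a margin of 0.5 kcal/mol (how far that span reaches from its median); that margin is on the change of level alone. Applied to this step, the rule turns -30.5 kcal/mol into -32.2 kcal/mol (less 1.7 kcal/mol); at ωB97M-V/def2-TZVP the calculation gives -32.3 kcal/mol; the difference, 0.1 kcal/mol, is inside the margin.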